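Student: How far does the barrier of this ring closure depend on the level at which it is evaluated?

Tutor: Begin with the bonds. In `c1cc(/[CH:3]=[CH:5]/[CH:7]=[CH:6]\[CH:1]=[CH2:8])ccn1` the chain runs from C3, which carries the pyridyl ring, through C5, C7, C6 and C1 to the methylene end C8. To reach `c1cc([C@H:3]2[CH2:8][CH:1]=[CH:6][CH:7]=[CH:5]2)ccn1`, C8-C3 forms, and a six-membered carbocycle results. The three double bonds of the chain have to give way: C8-C1 drops to a single bond, C6-C7 drops to a single bond, and C5-C3 drops to a single bond. Between them, C1-C6 rises to a double bond and C7-C5 rises to a double bond. All six changes belong to the same step, and C3 becomes a stereocentre that bears the pyridyl ring.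

Now to your question. The saddle point and the minima on both sides of it were optimised once, and every other level is a single point on those structures. For the conventions, the level is B3LYP-D3(BJ)/def2-SVP in the gas phase and the energies are given in electronic energy, unless something else is named; a barrier is counted from the reactant at its lowest located minimum.

What does a change of level do to the barrier of this closure? Take the dispersion-free variant of the geometry's own level as the opening case: going from B3LYP-D3(BJ)/def2-SVP to B3LYP/def2-SVP//B3LYP-D3(BJ)/def2-SVP, in electronic energy in the gas phase, raises the barrier, counted from the reactant at its lowest located minimum, by 3.1 kcal/mol. Then comes the level with another functional and another basis set: going from B3LYP-D3(BJ)/def2-SVP to M06-2X/def2-TZVP//B3LYP-D3(BJ)/def2-SVP, in electronic energy in the gas phase, raises the barrier, counted from the reactant at its lowest located minimum, by 1.9 kcal/mol.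

How high, then, is the barrier itself at each of the three levels? Here the calculation finds that the barrier in electronic energy above the reactant at its lowest located minimum in the gas phase, always with the saddle point and the minima on both sides as optimised at B3LYP-D3(BJ)/def2-SVP, comes to 28.1 kcal/mol at B3LYP-D3(BJ)/def2-SVP, 31.2 kcal/mol at B3LYP/def2-SVP and 30.1 kcal/mol at M06-2X/def2-TZVP.

And what of the energy of the closed ring against the open chain? At the geometry's own level the closure has a reaction energy in electronic energy between the separate, relaxed molecules of the two sides at B3LYP-D3(BJ)/def2-SVP in the gas phase that comes to -10.5 kcal/mol. The single point that comes next yields a reaction energy in electronic energy between the separate, relaxed molecules of the two sides at B3LYP/def2-SVP//B3LYP-D3(BJ)/def2-SVP in the gas phase that comes to -6.3 kcal/mol. The remaining single point yields a reaction energy in electronic energy between the separate, relaxed molecules of the two sides at M06-2X/def2-TZVP//B3LYP-D3(BJ)/def2-SVP in the gas phase that comes to -13.0 kcal/mol.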